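`[H]/N=[C:2](\N)[N:9](C)N.[CH4:3]`

A ring of four atoms, C2, N9, H3 and C3, holds every bond change at the saddle point of `[H]/N=[C:2](\N)[N:9](C)N.[CH4:3]>>[H]/N=[C:2](\N)[CH3:3].C[NH:9]N`. The class of this step gathers steps that start from two molecules, drawn from a public data set and recomputed at one level, in each of which, as here, a carbon-carbon bond forms, a hydrogen-nitrogen bond forms, a carbon-hydrogen bond breaks and a carbon-nitrogen bond breaks. The class takes in which changing bonds share an atom and leaves out all else in a structure; in size the members go up to 10 non-hydrogen atoms. One reactant, `[H]/N=[C:2](\N)[N:9](C)N`, is built around C2, a carbon that bears no hydrogen and carries three nitrogen atoms: an imine nitrogen with its own hydrogen, joined by a double bond; an amino group, joined by a single bond; and N9, joined by a single bond as well. N9 carries a methyl group and an amino group beside C2, and it bears no hydrogen. The other reactant is methane, `[CH4:3]`, in which C3 bears four hydrogens, one of them named H3. No atom in any of the four structures carries a formal charge, and all four changing bonds are single bonds as drawn. N9-C2 breaks, which parts the central carbon from N9 and the two groups on that nitrogen. H3-C3 breaks in methane. C3-C2 forms at the central carbon, and N9-H3 forms at the nitrogen. The products are `[H]/N=[C:2](/[CH3:3])N`, in which C2 now bears a methyl group, and `C[NH:9]N`, in which N9 now bears the former H3. One level throughout, B3LYP-D3(BJ)/def2-SVP, geometries and harmonic frequencies included; 298.15 K, ideal gases at 1 atm each; in this class two molecules meet at the saddle point; each barrier is taken from the separated molecules. From electronic to Gibbs free energy a barrier adds three changes: zero-point energy, thermal enthalpy, and entropy times minus the temperature. In electronic energy the barrier is 79.1 kcal/mol, in free energy 88.4 kcal/mol: this step's correction comes to +9.3 kcal/mol. Two molecules become one unit at the saddle point, so free motion turns into vibration: the entropy term alone comes to +10.1 kcal/mol. Among 130 steps of this class the correction runs from +8.3 kcal/mol to +11.2 kcal/mol in four cases of five, with +9.7 kcal/mol as its median; the step told here lies inside that range. A margin of 1.5 kcal/mol around the electronic barrier plus 9.7 kcal/mol took in at least four in five of these steps: keep it for a further step. Here: 88.8 kcal/mol by the sum, 88.4 kcal/mol by the calculation: 0.4 kcal/mol apart, inside the margin.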